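Before trusting any argument, ask what is actually drawn. In `c1ccc([C:6]#[N+:4][S-:5])cc1` a phenyl ring sits on C6, N4 stands between C6 and S5 with a formal positive charge, and S5 at the end of the chain carries the formal negative charge. In `C[Si](C)(C)[C:1]#[CH:3]` a trimethylsilyl group sits on C1, and C3 bears only hydrogen. The two ends of the first molecule must each find a carbon of the second, and a five-membered ring closes. That can happen in two ways. In `c1ccc([C:6]#[N+:4][S-:5])cc1.C[Si](C)(C)[C:1]#[CH:3]>>C[Si](C)(C)[c:1]1[s:5][n:4][c:6](-c2ccccc2)[cH:3]1` C6 bonds to C3 and S5 bonds to C1, which gives `C[Si](C)(C)c1cc(-c2ccccc2)ns1`; this is the substituted carbon at sulfur path. In `c1ccc([C:6]#[N+:4][S-:5])cc1.C[Si](C)(C)[C:1]#[CH:3]>>C[Si](C)(C)[c:1]1[c:6](-c2ccccc2)[n:4][s:5][cH:3]1` C6 bonds to C1 and S5 bonds to C3, which gives `C[Si](C)(C)c1csnc1-c1ccccc1`; this is the substituted carbon at carbon path.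

What could someone holding only these drawings say about the two? The forecaster reasoned that S5 would be the softer and more nucleophilic end and would form the longer new bond. It reasoned that the silyl group would be better tolerated on the carbon approaching sulfur because that longer bond would keep it away from the phenyl ring. It argued that C1 approaching C6 would drive the silyl group toward the phenyl ring, and that this would raise the barrier. The forecaster thought that the silyl group should also stabilise negative character on C1 in the bond to S5. It expected C3 to be the natural partner for C6, the electrophilic end. The forecaster expected that the path joining C1 to S5 would have the lower barrier. It also guessed a size for the gap between the two barriers.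

Unless something else is named, an energy here is an electronic energy at ωB97M-V/def2-TZVP on geometries from B3LYP-D3(BJ)/def2-SVP in the gas phase and a barrier is counted from the separated molecules. On the order of the two barriers, the blind forecast that the substituted carbon at sulfur path would have the lower barrier holds: the barrier in electronic energy above the separated molecules at ωB97M-V/def2-TZVP//B3LYP-D3(BJ)/def2-SVP in the gas phase on the substituted carbon at sulfur path, 8.8 kcal/mol, is lower than that on the substituted carbon at carbon path, 9.9 kcal/mol. The blind forecast of 2.5 kcal/mol for the gap by which the substituted carbon at sulfur path would lie below the other, both barriers taken in electronic energy above the separated molecules at ωB97M-V/def2-TZVP//B3LYP-D3(BJ)/def2-SVP in the gas phase, came out 1.4 kcal/mol too large, which counts as a hit.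

A sceptic still wants the gap itself stated plainly. Set side by side, the barrier in electronic energy above the separated molecules at ωB97M-V/def2-TZVP//B3LYP-D3(BJ)/def2-SVP in the gas phase of the substituted carbon at carbon path lies 1.1 kcal/mol above that of the substituted carbon at sulfur path. On these figures, the substituted carbon at sulfur path is favoured over the substituted carbon at carbon path, of the paths computed.

What do the two saddle points look like, then? Before any bond is read there, the terms need fixing: by bond order is meant the Wiberg bond order in the IAO basis, by charge the IAO charge, at B3LYP-D3(BJ)/def2-SVP. How far along the road does each path stand at its saddle point? In the calculation, the transition state is early in both paths. Do the forming bonds and the two reacting ends of the first molecule differ between the paths? The two paths are about the same in the mean share of their change in bond order that the two forming bonds have made, the charge on C6 and the charge on S5, all at the transition state.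

What does differ, then? One candidate is how evenly the two new bonds are being made. The synchronicity at the transition state of the substituted carbon at carbon path, 0.94, is larger than that at the transition state of the substituted carbon at sulfur path, 0.87. At the transition state of the substituted carbon at carbon path, S5-C3 and C6-C1 are about equally far along.

A second candidate is the pair of alkyne carbons, the atoms that trade partners across the fork. Here the calculation has -0.23 e on C3 at the transition state of the substituted carbon at sulfur path beside -0.30 e on C1. The other orientation shows -0.38 e on C1 at the transition state of the substituted carbon at carbon path beside -0.18 e on C3.

Then the product side: what energy does each path come to once its ring has closed? The reaction energy in electronic energy between the separate, relaxed molecules of the two sides at ωB97M-V/def2-TZVP//B3LYP-D3(BJ)/def2-SVP in the gas phase on the substituted carbon at sulfur path, -82.0 kcal/mol, is lower than that on the substituted carbon at carbon path, -79.1 kcal/mol.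

One doubt remains: how far does the gap hang on the method behind the energies? For the same two saddle points, the barrier in electronic energy above the separated molecules at B3LYP-D3(BJ)/def2-SVP in the gas phase on the substituted carbon at sulfur path, 3.5 kcal/mol, is lower than that on the substituted carbon at carbon path, 6.2 kcal/mol.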